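`C[c:8]1[n:1][n:5](-c2cccc(-c3ncco3)c2)[c:3](=O)[o:6]1`

A: The central ring of the reactant has five atoms. A methyl group sits on C8, and an aryl group sits on N5. C3 carries a carbonyl oxygen beside its ring bond to O6. The aryl group bears a further five-membered ring at a meta position.

B: And the step as a whole?

A: The reaction as drawn runs `C[c:8]1[n:1][n:5](-c2cccc(-c3ncco3)c2)[c:3](=O)[o:6]1>>C[C:8]#[N+:1][N-:5]c1cccc(-c2ncco2)c1.O=[C:3]=[O:6]`. The step drawn here, read from left to right, is a loss of carbon dioxide from a 1,3,4-oxadiazol-2(3H)-one to a nitrile imine. C8-O6 and N5-C3 break, and C3 leaves with O6 and its carbonyl oxygen as carbon dioxide. On the other side C8-N1 is drawn as a triple bond, N1 bears a formal positive charge and N5 a formal negative charge.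

B: What would one have predicted from the structures alone?

A: The forecaster reasoned that the ring was stabilised and, mistakenly, that both fragments were high-energy species (the nitrile imine is, but carbon dioxide is very stable). It concluded that the barrier should be of the kind that thermal extrusions under strong heating need. The forecaster thought N5-C3 comparatively strong because the lone pair on N5 would donate into the carbonyl. It expected C8-O6 to lengthen first and N5-C3 to follow once the nitrile imine had largely formed. The forecaster expected one transition state on a path with two distinguishable stages, and it pictured that transition state as central.

B: Then let us walk the path. What are the terms?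

A: Unless something else is named, an energy here is an electronic energy at B3LYP-D3(BJ)/def2-SVP in the gas phase, and a barrier is counted from the minimum at the reactant end of the path. The bond orders are of Wiberg's kind, in the IAO basis.

B: Take C8-O6 and N5-C3 on the climb.

A: At 24% of the stretch of the path in which the bonds change the electronic energy at B3LYP-D3(BJ)/def2-SVP in the gas phase is 36.9 kcal/mol above the minimum at the reactant end of the path, with C8-O6 at 1.85 Å (bond order 0.63), N5-C3 at 1.51 Å (0.91).

B: Where does the transition state lie?

A: The transition state comes at 53% of the stretch of the path in which the bonds change. The blind forecast that the transition state would be central does not hold: judged by how far the bond changes have come, the transition state is late.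

B: And C8-O6 and N5-C3 at that point?

A: At 53% of the stretch of the path in which the bonds change the electronic energy at B3LYP-D3(BJ)/def2-SVP in the gas phase is 53.5 kcal/mol above the minimum at the reactant end of the path, with C8-O6 at 2.30 Å (bond order 0.15), N5-C3 at 1.76 Å (0.54). At 53% of that stretch the path is not yet at its end: the energy there lies 16.1 kcal/mol above the minimum at the product end of the path. The step carries a reaction energy of 37.4 kcal/mol in electronic energy between the minima at the two ends of the path at B3LYP-D3(BJ)/def2-SVP in the gas phase.

B: Do C8-O6 and N5-C3 change together or one after the other?

A: C8-O6 reaches half of its change at 29% of the stretch of the path in which the bonds change. N5-C3 reaches half of its change at 51% of that stretch. The blind forecast that C8-O6 would change before N5-C3 along the path has the numbers leaning in its favour: they put C8-O6 ahead, though not by enough on every measure for a firm call.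

B: And the shape of the path?

A: The forecast that the path would run in two stages does not hold: the path runs in one stage.

B: How high is the barrier?

A: The calculation gives a barrier in electronic energy above the minimum at the reactant end of the path at B3LYP-D3(BJ)/def2-SVP in the gas phase that comes to 53.5 kcal/mol. Beside it stands a barrier in electronic energy above the minimum at the reactant end of the path at ωB97M-V/def2-TZVP//B3LYP-D3(BJ)/def2-SVP in the gas phase that comes to 58.9 kcal/mol. The blind forecast of 37.0 kcal/mol for the barrier in electronic energy above the minimum at the reactant end of the path at B3LYP-D3(BJ)/def2-SVP in the gas phase came out 16.5 kcal/mol too low.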